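`C[S@:8](=[O:6])[C:4]1(CC#N)CCCCC[CH2:2]1`

C4 carries a methylsulfinyl group and a cyanomethyl group, and its ring neighbour C2 is a methylene carbon that bears H2. The step as drawn is `C[S@:8](=[O:6])[C:4]1(CC#N)CCCCC[CH2:2]1>>C[S:8][OH:6].N#CC[C:4]1=[CH:2]CCCCC1`. The step drawn here, read from left to right, is a sulfoxide syn elimination.

The starting sulfoxide `C[S@:8](=[O:6])[C:4]1(CC#N)CCCCC[CH2:2]1` is a saturated seven-membered carbocycle. Its sulfur S8 holds a methyl group, the oxygen O6 and the ring carbon C4, and the drawing fixes the configuration at that sulfur. C4 has no hydrogen: its four partners are S8, C2, the methylene carbon of the cyanomethyl group and the other ring neighbour. On the right stand two molecules. One is methanesulfenic acid `C[S:8][OH:6]`, in which a methyl group sits on sulfur and the oxygen on that sulfur bears a hydrogen. The other is the ring alkene `N#CC[C:4]1=[CH:2]CCCCC1`. H2 passes from C2 to O6: the H2-C2 bond breaks and the H2-O6 bond forms. The C4-S8 bond breaks, which takes the sulfur and its oxygen off the ring. C2-C4 rises to a double bond, which carries the cyanomethyl group at C4 and one hydrogen at C2. The sulfur-oxygen link, drawn double on the left, is drawn single on the right.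

One set of geometries, optimised at B3LYP-D3(BJ)/def2-SVP, serves both levels; the comparison is of electronic energies in the gas phase; each reaction energy is taken between the separate, relaxed molecules of the two sides. At B3LYP-D3(BJ)/def2-SVP this step's reaction energy is 9.4 kcal/mol; at ωB97M-V/def2-TZVP it is 13.7 kcal/mol: a shift of +4.3 kcal/mol. For this class (121 counted steps), the median shift is +6.0 kcal/mol, with eight of ten between +4.6 kcal/mol and +7.3 kcal/mol; this step, one of those counted, lies under that span. Given a further step of the class, the reaction energy at ωB97M-V/def2-TZVP is estimated as the one at B3LYP-D3(BJ)/def2-SVP plus 6.0 kcal/mol, usually to within 1.4 kcal/mol, as far as that span reaches from the median; the margin tells how well the one level can stand in for the other in this class, not how accurate either is. This step by the rule: 9.4 kcal/mol plus 6.0 kcal/mol comes to 15.4 kcal/mol; the calculation at ωB97M-V/def2-TZVP has 13.7 kcal/mol, a gap of 1.7 kcal/mol, outside the margin; without the median shift the two values lie 4.3 kcal/mol apart.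

How often such an estimate holds was counted on some computed cases of the class; for further cases it may hold less often.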